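`Fc1cccc([C:7]#[N+:2][O-:6])c1.CO[C:5]#[CH:1]>>CO[c:5]1[c:7](-c2cccc(F)c2)[n:2][o:6][cH:1]1`

`Fc1cccc([C:7]#[N+:2][O-:6])c1.FC(F)(F)[C:5]#[CH:1]>>Fc1cccc(-[c:7]2[n:2][o:6][cH:1][c:5]2C(F)(F)F)c1`

As drawn, from left to right, either reaction is a 1,3-dipolar cycloaddition of a nitrile oxide to an alkyne.

In the methoxy member and the trifluoromethyl member alike, one partner is the same molecule: a nitrile oxide whose carbon C7 is triply bonded to N2, which is bonded to O6. As drawn, N2 carries a formal positive charge and O6 a formal negative one. C7 also bears a phenyl ring with a fluorine meta to the point of attachment. The other partner is a terminal alkyne in each case, with C1 carrying hydrogen and C5 carrying a substituent. Two bonds form in each reaction, C7-C5 and O6-C1, and no bond is drawn as breaking. C7-N2 and C5-C1, both triple in the reactants, stand in the product as bonds of the new ring. That ring has five atoms, O6, N2, C7, C5 and C1, and it carries no formal charges. The one group that differs is the substituent on C5: the methoxy member has a methoxy group, joined through its oxygen, and the trifluoromethyl member has a trifluoromethyl group, joined through its carbon. C5 is itself an atom that takes up a new bond, so the changed group stands directly on a reacting atom. The products are two isoxazoles, with the fluorophenyl ring on C7, the changed group on the neighbouring C5, and hydrogen on C1.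

Either member's barrier starts from the separated molecules; one set of geometries, from B3LYP-D3(BJ)/def2-SVP, serves both levels; the numbers compared are electronic energies in the gas phase; a gap is called only where it is larger than 1.0 kcal/mol.

At B3LYP-D3(BJ)/def2-SVP one finds a barrier of 11.1 kcal/mol for the methoxy member and of 7.2 kcal/mol for the trifluoromethyl member; the gap is 3.9 kcal/mol, and the lower barrier is the trifluoromethyl member's.

The barriers at ωB97M-V/def2-TZVP are 15.8 kcal/mol for the methoxy member and 11.0 kcal/mol for the trifluoromethyl member; the gap is 4.8 kcal/mol, and the lower barrier is the trifluoromethyl member's.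

The change from B3LYP-D3(BJ)/def2-SVP to ωB97M-V/def2-TZVP moves the methoxy member's barrier by +4.7 kcal/mol and the trifluoromethyl member's by +3.8 kcal/mol; the trifluoromethyl member's barrier less the methoxy member's makes a gap of -3.9 kcal/mol before the change and of -4.8 kcal/mol after, a move of 0.9 kcal/mol.

For the 182 pairs counted in this class, which 139 reactions make up, a gap moves by 0.3 kcal/mol in the median where a barrier moves by 4.2 kcal/mol (sizes alone), and by 0.8 kcal/mol or less in eight pairs of ten; the order that is called at B3LYP-D3(BJ)/def2-SVP, in 99 pairs, stands at ωB97M-V/def2-TZVP in 88, is turned round in none and is too close to call in 11; this pair is among those counted.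

With a further pair of the class in view, the gap at B3LYP-D3(BJ)/def2-SVP stands for the gap at ωB97M-V/def2-TZVP, give or take 0.8 kcal/mol in eight cases of ten; a single barrier is another matter: its median move, 4.2 kcal/mol, is at least twice the gap's, 0.3 kcal/mol; how true either level is lies outside these numbers.

This pair's gap moves by 0.9 kcal/mol, beyond the allowance of 0.8 kcal/mol; the order of the two holds, with the trifluoromethyl member the lower at B3LYP-D3(BJ)/def2-SVP as at ωB97M-V/def2-TZVP.

How often such an estimate holds was counted on some computed cases of the class; for further cases it may hold less often.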